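Notes on one step. The forecaster could see only the structures, the bonds that change, the level and the medium. It could see none of the calculation's numbers.

The step as drawn: `C=C/[CH:2]=[N+:9](/C)[CH2-:8].c1cncc([C:6]#[CH:4])c1>>C=C[C@@H:2]1[N:9](C)[CH2:8][C:6](c2cccnc2)=[CH:4]1`.

As drawn, from left to right, this step is a 1,3-dipolar cycloaddition of an azomethine ylide to an alkyne.

Partner A is `C=C/[CH:2]=[N+:9](\[CH2-:8])C`, which bears C2, C8 and N9, and partner B is `[CH:4]#[C:6]c1cccnc1`, which bears C4 and C6.

Reading the drawing: C2 carries the vinyl group, C8 is a methylene end, and N9 carries the methyl group between them. C4 is the terminal alkyne carbon and C6 bears the pyridine ring. C2-C4 and C8-C6 are the new bonds, and they close a ring of five atoms: C2, N9, C8, C6 and C4. C2-N9 drops to a single bond, and the triple bond C4-C6 ends up double.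

The forecaster pictured partner A as a strongly nucleophilic dipole and partner B as a decent acceptor. It reasoned that the vinyl group on C2 would leave C8 as the richer end. Attack at the terminal carbon C4 should still be preferred, because negative charge would then build up on C6 next to the ring. The forecaster expected C2-C4 to be the shorter forming bond and C8-C6 to stay noticeably longer. The forecaster reasoned that a high-lying dipole and a small frontier-orbital gap would help the barrier. It assumed that the complex would already have largely paid the cost of organising the partners. It expected some further loss of freedom at the transition state. The forecaster expected an early transition state, given the energy that building two new bonds should release.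

Now the calculation. Along the path the bonds change in one stage. At the terminal alkyne carbon C4, the optimised saddle point has C2-C4 measuring 2.36 Å at the transition state. The forecast of 2.22 Å for C2-C4 is 0.14 Å shorter than the calculated value and counts as a hit. At C6, the carbon bearing the pyridine ring, sits C8-C6 measuring 2.48 Å. The forecast of 2.50 Å for C8-C6 is 0.02 Å longer than the calculated value and counts as a hit. For scale, the closed ring has C2-C4 measuring 1.51 Å at the product end of the path and C8-C6 measuring 1.51 Å.

Next, the height of the climb. Unless something else is named, barriers are counted from the complex of the two partners and given in free energy (low modes after Grimme, 1 atm), in the gas phase, at M06-2X/def2-TZVP//B3LYP-D3(BJ)/def2-SVP. Keeping the structures of the saddle point and of the minima on both sides as B3LYP-D3(BJ)/def2-SVP gave them, the barrier in free energy (low modes after Grimme, 1 atm) above the complex of the two partners in the gas phase is 6.9 kcal/mol at B3LYP-D3(BJ)/def2-SVP, 8.1 kcal/mol at M06-2X/6-311+G(d,p), 6.1 kcal/mol at PBE0-D3(BJ)/def2-TZVP, 9.0 kcal/mol at ωB97X-D/6-311+G(d,p) and 8.7 kcal/mol at M06-2X/def2-TZVP. The blind forecast of 16.0 kcal/mol for the barrier in free energy (low modes after Grimme, 1 atm) above the complex of the two partners at M06-2X/def2-TZVP//B3LYP-D3(BJ)/def2-SVP in the gas phase lies 7.3 kcal/mol over the calculated value.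

What goes into that climb? Split by partner, the electronic distortion energy of partner A at B3LYP-D3(BJ)/def2-SVP in the gas phase, 6.9 kcal/mol, and that of partner B, 6.8 kcal/mol, are about the same. Against those costs stands an electronic interaction energy of -15.1 kcal/mol between the two distorted partners at the transition state at B3LYP-D3(BJ)/def2-SVP in the gas phase. Frontier orbitals next: the gap from the HOMO of partner A to the LUMO of partner B at B3LYP-D3(BJ)/def2-SVP, 2.8 eV, is smaller than the gap from the HOMO of partner B to the LUMO of partner A at B3LYP-D3(BJ)/def2-SVP, 6.0 eV. Over the full path the calculation has a -64.7 kcal/mol reaction energy at M06-2X/def2-TZVP//B3LYP-D3(BJ)/def2-SVP in the gas phase, in free energy (low modes after Grimme, 1 atm), between the minima at the two ends of the path.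

Last, the look of the saddle point. By bond order is meant the Wiberg bond order in the IAO basis, by charge the IAO charge, at B3LYP-D3(BJ)/def2-SVP. At that point partner A has given up 0.19 e of charge at the transition state, and partner B has taken up 0.19 e of charge at the transition state. The two new bonds show a bond order of 0.25 for C2-C4 at the transition state and a bond order of 0.20 for C8-C6. Inside the partners stand a bond order of 1.25 for C2-N9, a bond order of 2.54 for C4-C6 and a bond order of 1.37 for N9-C8. C2-C4 stands at 23% of its change in bond order, and C8-C6 stands at 19% of its change in bond order. The two forming bonds have made 21% of their change in bond order on average. The blind forecast that the transition state would be early holds: this is an early transition state.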